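`C[C:7](C)=[CH2:9].C[CH2:4][NH:8]O`

Two methyl groups sit on C7 and nothing but hydrogens on C9, the two ends of the double bond in isobutene; in ethylhydroxylamine, C4 carries a methyl group and two hydrogens, one of them H4, and the neighbouring N8 carries a hydroxyl group and H8. The reaction as drawn is `C[C:7](C)=[CH2:9].C[CH2:4][NH:8]O>>C/[CH:4]=[N:8]/O.C[CH:7](C)[CH3:9]`. Two carbon-hydrogen bonds form, a carbon-hydrogen bond breaks, a hydrogen-nitrogen bond breaks, a carbon-nitrogen single bond becomes a double bond and a carbon-carbon double bond becomes a single bond: this step and the other members of its class, steps that start from two molecules, taken from a public data set and computed anew, share this pattern of bonds. Of a structure only the changing bonds, and which of them have an atom in common, decide on membership; 10 non-hydrogen atoms is the largest member's size.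

Ethylhydroxylamine is the molecule that gives up two hydrogens, and isobutene is the one that takes them. H4 passes from carbon to carbon: the H4-C4 bond breaks and the C7-H4 bond forms. H8 passes from nitrogen to carbon: the H8-N8 bond breaks and the C9-H8 bond forms. At the saddle point the reacting atoms C4, H4, C7, C9, H8 and N8 form a ring of six atoms. C4-N8 rises to a double bond, and C7-C9 drops to a single bond. On the product side stands acetaldehyde oxime, with C4 now bearing a single hydrogen and N8 bearing the hydroxyl group and no hydrogen, and isobutane, with H4 as the one hydrogen on C7 and C9 now a methyl group that bears the former H8.

Barriers from the separated molecules, in electronic energy, in the gas phase, on geometries optimised at B3LYP-D3(BJ)/def2-SVP. From B3LYP-D3(BJ)/def2-SVP to ωB97M-V/def2-TZVP this step's barrier goes from 30.2 kcal/mol to 41.2 kcal/mol: by +11.0 kcal/mol. That move has a median of +10.6 kcal/mol in its class (62 steps computed alike) and runs from +9.3 kcal/mol to +12.2 kcal/mol in eight of ten: this step lies inside that span. Take the barrier at B3LYP-D3(BJ)/def2-SVP of a next step computed alike and add the median of its class; the barrier at ωB97M-V/def2-TZVP should lie within 1.6 kcal/mol of that: of the steps counted, eight of ten or more bear that out. With nothing added this step's barrier at B3LYP-D3(BJ)/def2-SVP lies 11.0 kcal/mol from the one at ωB97M-V/def2-TZVP; the class's median brings it to 40.8 kcal/mol, which is 0.4 kcal/mol off: within the allowance. This step is one of the 62 steps counted.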